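`O[NH:2][CH3:7].C[C:4]#[N:1]`

Four bonds are made or broken here: C7-H7 breaks, N2-H2 breaks, H7-C4 forms, H2-N1 forms. I start there.

The two molecules are `O[NH:2][CH3:7]` and `C[C:4]#[N:1]`. In one of them, C7 and N2 are neighbours, and each carries a hydrogen that has to leave. In the other, C4 and N1 share a triple bond. H7 goes from carbon to carbon. H2 goes from nitrogen to nitrogen. That is a double hydrogen transfer in one step.

What is left behind? C7-N2 rises to a double bond, giving `O[N:2]=[CH2:7]`. C4-N1 goes from triple to double as drawn, giving `C/[CH:4]=[N:1]/[H]`.

Now I count the reacting atoms at the saddle point: C7, H7, C4, N1, H2, N2, and back to C7. They form a ring of six atoms. Good, that closes.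

The geometries come next. The saddle point and the minima on both sides were optimised at B3LYP-D3(BJ)/def2-SVP in the gas phase. Every other level is a single point on those geometries.

My questions are these. How high is the barrier at the geometry's own level? What do the other two levels give for it? Does the reaction energy move with the level as well? By how much does each barrier shift against the geometry's own level?

I fix the convention: unless something else is named, an energy here is an electronic energy at B3LYP-D3(BJ)/def2-SVP in the gas phase, and a barrier is counted from the separated molecules.

Barriers, then. The calculation finds that on the geometries optimised at B3LYP-D3(BJ)/def2-SVP, the saddle point's and those of the minima on both sides, the barrier in electronic energy above the separated molecules in the gas phase comes to 33.4 kcal/mol at B3LYP-D3(BJ)/def2-SVP, 37.1 kcal/mol at B3LYP/def2-SVP and 44.9 kcal/mol at M06-2X/def2-TZVP.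

Next, the reaction energies, in the same order of levels. For the geometry's own level the calculation gives a 6.2 kcal/mol reaction energy in electronic energy between the separate, relaxed molecules of the two sides at B3LYP-D3(BJ)/def2-SVP in the gas phase. The next level gives a 6.4 kcal/mol reaction energy in electronic energy between the separate, relaxed molecules of the two sides at B3LYP/def2-SVP//B3LYP-D3(BJ)/def2-SVP in the gas phase. The third gives a 10.6 kcal/mol reaction energy in electronic energy between the separate, relaxed molecules of the two sides at M06-2X/def2-TZVP//B3LYP-D3(BJ)/def2-SVP in the gas phase.

Now the shifts in the barrier. For the second level, set against B3LYP-D3(BJ)/def2-SVP, B3LYP/def2-SVP//B3LYP-D3(BJ)/def2-SVP raises the barrier, counted from the separated molecules, by 3.7 kcal/mol, both in electronic energy in the gas phase. For the third level, set against B3LYP-D3(BJ)/def2-SVP, M06-2X/def2-TZVP//B3LYP-D3(BJ)/def2-SVP raises the barrier, counted from the separated molecules, by 11.5 kcal/mol, both in electronic energy in the gas phase.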